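`CO[C@H](CCc1ccccc1)C[C:1](Cc1ccccc1)=[O:4].[FeH2:7]<-1<-2(<-[P](CC[NH:6]2CC[P:8]1(C)C)(C)C)<-[C-]#[O+]`

I look first at the groups next to the metal, and I find the hydrides H7a and H7b on Fe7. Here is the step. `CO[C@H](CCc1ccccc1)C[C:1](Cc1ccccc1)=[O:4].[FeH2:7]<-1<-2(<-[P](CC[NH:6]2CC[P:8]1(C)C)(C)C)<-[C-]#[O+]>>CO[C@H](CCc1ccccc1)C[C@H:1](Cc1ccccc1)[O-:4].[FeH+:7]<-1<-2(<-[C-]#[O+])<-[P:8](C)(C)CC[NH:6]2CC[P]1(C)C`. At the start Fe7 holds carbon monoxide and an amine pincer with two dimethylphosphino arms. H6 sits on N6, the amine nitrogen of the pincer. The partner is a ketone. C1 carries O4, a benzyl group and a chain with a methoxy group and a phenyl end.

The step is the shift of a hydride from a pincer complex of iron to a carbonyl group, as far as the ion pair. As the drawing has it, C1-H7a forms, and Fe7-H7a breaks. Energies and structures are those of OrbMol v2, which is a neural network potential. At the start the two drawn molecules form a single complex. The complex was treated as a singlet throughout.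

The forecaster had the drawing, the kind of step, the method and a note on the starting form, and no number. The forecaster judged the Fe7-H7a bond weak and strongly hydridic, with H7b lying opposite H7a and the electron-rich phosphine arms pushing, while carbon monoxide pulled some density back. It reasoned that H6 would hold the ketone in place through its contact with O4, and that this contact would strengthen as charge built on O4. It judged the ketone a fairly poor acceptor, given its alkyl-type substituents and the bulk at C1, with only slight inductive help from the benzyl and methoxy groups. It therefore expected a barrier modest but not tiny. It reasoned that separating charge in the gas phase was costly, yet that electrostatics and the contact between H6 and O4 kept the pair tightly together, and it expected a mildly uphill step with a shallow well at the end. It also expected a somewhat late saddle, with C1-H7a well formed but still long and Fe7-H7a stretched only modestly.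

Now I turn to the calculation. OrbMol v2 aims to copy ωB97M-V/def2-TZVPD, and a small network trained at this level on like steps corrected the electronic energies. Electronic energies contain no zero-point energy, and a hydrogen moves in this step. The measure is gas-phase electronic energy, from the starting minimum. I find a saddle point 7.4 kcal/mol above the start. Just one starting conformer and arrangement of the partners was followed. For the barrier the forecast came to 11.0 kcal/mol, 3.6 kcal/mol too high. The step ends 2.9 kcal/mol above its start. For the end minus the start the forecast was 6.0 kcal/mol, 3.1 kcal/mol too high. The product form has a return barrier of 4.5 kcal/mol.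

Next I read the moving hydride. C1-H7a is 1.67 Å at the saddle point. On C1-H7a at the transition state the forecaster gave 1.55 Å, which is 0.12 Å too short. Fe7-H7a reads 1.65 Å at the saddle point. The guess for Fe7-H7a in the transition structure, 1.67 Å, proved 0.02 Å too long.

Then I turn to the contact at O4. O4···H6 measures 1.86 Å at the saddle point. At the transition state N6-H6 is 1.03 Å. O4-C1 is 1.25 Å in the transition structure.

Last, I look at the end of the step. The step ends at an ion pair, in which O4 is held by H6 on N6. At the end H7a still bridges to Fe7, a contact that is not drawn. Bond lengths at the start and the end are left out, as too few were checked.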